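What does a methylthio group on the ring do to the loss of nitrogen from this bicyclic compound?

Let's begin with what both reactions share: one skeleton and one set of bond changes, drawn here for the hydrogen member: `C1C[C@H:9]2[N:7]=[N:4][C@@H:5]1[CH:1]=[N:2]2>>C1C[CH:9]=[N:2][CH:1]=[CH:5]1.[N:4]#[N:7]`. C5 and C9 are the bridgeheads, joined by three bridges: N4 and N7, C1 and N2, and two ring carbons. C5-N4 and N7-C9 break, and N4 and N7 leave as a molecule of nitrogen. C5-C1 rises to a double bond, C9-N2 rises to a double bond, N4-N7 rises to a triple bond, and N2-C1 drops to a single bond. The methylthio member, `CS[C@H]1C[C@H]2N=C[C@@H]1N=N2`, has all of these changes too.

The one difference is a methylthio group in place of a hydrogen on the two-carbon bridge, on the ring carbon joined directly to C5. That carbon gains or loses no bond in the step, while its neighbour C5 loses one, and the group therefore stands next to a reacting atom. Two questions are open. What does the group do to the barrier? And what does it do at the transition state to C5-N4, the breaking bond beside it, and to N7-C9 at the other bridgehead?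

Take the barrier now. Unless something else is named, an energy here is an electronic energy at ωB97M-V/def2-TZVP on geometries from B3LYP-D3(BJ)/def2-SVP in the gas phase, and a barrier is counted from the reactant at its lowest located minimum. On that footing, going from the hydrogen member to the methylthio member lowers the barrier in electronic energy above the reactant at its lowest located minimum at ωB97M-V/def2-TZVP//B3LYP-D3(BJ)/def2-SVP in the gas phase by 1.5 kcal/mol, from 11.4 kcal/mol to 9.9 kcal/mol.

Now for the transition states. Bond orders are Wiberg bond orders in the IAO basis, at B3LYP-D3(BJ)/def2-SVP. On the position of the saddle point along the path, the transition state is early in both members. C5-N4 is the bond to ask about, as it sits beside the group; then comes N7-C9. Begin with the reaction that carries no group: at the transition state of the hydrogen member, C5-N4 and N7-C9 are about equally far along. Set beside the methylthio member, the two members are about the same in the mean share of their change in bond order that the two breaking bonds have made, the share of its change in bond order that C5-N4 has made, the share of its change in bond order that N7-C9 has made and the synchronicity, all at the transition state.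

Where does each step end? With the six-membered ring and nitrogen apart, the reaction energy in electronic energy between the separate, relaxed molecules of the two sides at ωB97M-V/def2-TZVP//B3LYP-D3(BJ)/def2-SVP in the gas phase for the methylthio member, -36.0 kcal/mol, is lower than that for the hydrogen member, -33.2 kcal/mol.

The barrier can also be read at the level that supplied the geometries: the barrier in electronic energy above the reactant at its lowest located minimum at B3LYP-D3(BJ)/def2-SVP in the gas phase for the methylthio member, 6.5 kcal/mol, is lower than that for the hydrogen member, 7.7 kcal/mol.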